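I start from the bonds, and I need the reaction in front of me: `CC[S:2]CC(C)=O.C[C:4](=[O:5])[O:6][OH:9]>>CC[S@:2](CC(C)=O)=[O:9].C[C:4]([OH:5])=[O:6]`. S2-O9 forms. H9-O5 forms. O9-H9 breaks. O9-O6 breaks. That is my list of drawn changes, and I commit to it. Now the carbon end of the peracid. C4-O5 drops to a single bond, and O6-C4 rises to a double bond. H9 ends up on O5, and O9 ends up on S2. S2 carries an ethyl group and a methylene group, and that methylene group leads to a ketone carbonyl. Neither of those groups changes its bonds in the drawing.

As drawn, from left to right, this step is an oxidation of a sulfide or thiophene at sulfur by a peracid. The barrier is computed for the neutral sulfide and the neutral peracid in the gas phase, so it gives no rate, and this step alone does not show how a sulfide compares with its sulfoxide.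

I fix the geometries now. The saddle point and the minima on both sides were optimised at B3LYP-D3(BJ)/def2-SVP, and every other level is a single point on those geometries. My questions are plain. How high is the barrier at each level? What reaction energy does each level give? How far does each of the other barriers stand from the one at the geometry's own level?

I need an energy now. The setting, unless another is named: electronic energy, B3LYP-D3(BJ)/def2-SVP, the gas phase, with a barrier measured from the separated molecules.

I begin where the geometries were optimised, and the calculation finds a barrier of 6.6 kcal/mol in electronic energy above the separated molecules at B3LYP-D3(BJ)/def2-SVP in the gas phase. Now the single points, one functional after another and one basis set after another. The first of them brings a barrier of 10.0 kcal/mol in electronic energy above the separated molecules at B3LYP/6-31G(d)//B3LYP-D3(BJ)/def2-SVP in the gas phase. I change the basis set and get a barrier of 10.1 kcal/mol in electronic energy above the separated molecules at B3LYP/def2-SVP//B3LYP-D3(BJ)/def2-SVP in the gas phase. Next on my list is a barrier of 7.1 kcal/mol in electronic energy above the separated molecules at B3LYP-D3(BJ)/def2-TZVP//B3LYP-D3(BJ)/def2-SVP in the gas phase. The last level brings a barrier of 17.1 kcal/mol in electronic energy above the separated molecules at ωB97X-D/def2-SVP//B3LYP-D3(BJ)/def2-SVP in the gas phase.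

Now the two ends of the step, from the sulfide and the peracid to the two products. I keep the same order of levels. The calculation yields a -31.0 kcal/mol reaction energy in electronic energy between the separate, relaxed molecules of the two sides at B3LYP/6-31G(d)//B3LYP-D3(BJ)/def2-SVP in the gas phase. Beside it stands a -30.8 kcal/mol reaction energy in electronic energy between the separate, relaxed molecules of the two sides at B3LYP/def2-SVP//B3LYP-D3(BJ)/def2-SVP in the gas phase. The geometry's own level has a -32.4 kcal/mol reaction energy in electronic energy between the separate, relaxed molecules of the two sides at B3LYP-D3(BJ)/def2-SVP in the gas phase. Then comes a -45.1 kcal/mol reaction energy in electronic energy between the separate, relaxed molecules of the two sides at B3LYP-D3(BJ)/def2-TZVP//B3LYP-D3(BJ)/def2-SVP in the gas phase. I close this list with a -31.9 kcal/mol reaction energy in electronic energy between the separate, relaxed molecules of the two sides at ωB97X-D/def2-SVP//B3LYP-D3(BJ)/def2-SVP in the gas phase.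

One question is left: how far does each barrier sit from the starting one? I take the levels in the same order again. Set against B3LYP-D3(BJ)/def2-SVP, B3LYP/6-31G(d)//B3LYP-D3(BJ)/def2-SVP raises the barrier, counted from the separated molecules, by 3.4 kcal/mol; both barriers are in electronic energy in the gas phase. On to the next basis set. Set against B3LYP-D3(BJ)/def2-SVP, B3LYP/def2-SVP//B3LYP-D3(BJ)/def2-SVP raises the barrier, counted from the separated molecules, by 3.5 kcal/mol; both barriers are in electronic energy in the gas phase. Now the third single point. Set against B3LYP-D3(BJ)/def2-SVP, B3LYP-D3(BJ)/def2-TZVP//B3LYP-D3(BJ)/def2-SVP moves the barrier, counted from the separated molecules, by 0.5 kcal/mol: the two values count as about the same; both barriers are in electronic energy in the gas phase. One level remains. Set against B3LYP-D3(BJ)/def2-SVP, ωB97X-D/def2-SVP//B3LYP-D3(BJ)/def2-SVP raises the barrier, counted from the separated molecules, by 10.5 kcal/mol; both barriers are in electronic energy in the gas phase.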